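`CC(C)(C)[C:6]1=[CH:10][C@@H:1]2[O:8][C:3](=O)[C@@:4]1(Cl)[CH:11]=[CH:7]2>>O=[C:3]=[O:8].CC(C)(C)[c:6]1[c:4](Cl)[cH:11][cH:7][cH:1][cH:10]1`

`O=[C:3]1[O:8][C@@H:1]2[CH:7]=[CH:11][C@@:4]1(Cl)[C:6](c1ccccn1)=[CH:10]2>>O=[C:3]=[O:8].Cl[c:4]1[cH:11][cH:7][cH:1][cH:10][c:6]1-c1ccccn1`

The pair shown is made of two reactions of a single class: from left to right as drawn, a retro-Diels-Alder loss of carbon dioxide from the bicyclic adduct of a 2-pyrone and an alkyne each time.

The single change between the two reactions is the group on C6: tert-butyl in the tert-butyl member, and in the 2-pyridyl member a pyridine ring bonded through the carbon next to its nitrogen. The left-hand side of each reaction is one bicyclic molecule, a six-membered carbon ring spanned by a lactone bridge. That bridge runs from C4, which also bears the chlorine, through the carbonyl carbon C3 and the ring oxygen O8 to C1, and the double bonds of the carbon ring are C6-C10 and C11-C7. The right-hand side of each reaction is two molecules: carbon dioxide, made up of C3 and O8 with the carbonyl oxygen, and a chlorobenzene carrying the group. In both members C4-C3 and C1-O8 break, and the bridge is gone from the carbon ring. O8-C3 rises to a double bond. C4-C6, C4-C11, C7-C1 and C1-C10, drawn single on the left-hand side, gain double-bond character in the benzene ring, where C6-C10 and C11-C7 are ring bonds as well. On the left-hand side the group stands on C6, an atom of the ring bonds C4-C6 and C6-C10. C6 holds neither breaking bond: it is next to C4, one end of C4-C3, and separated by C10 from C1, the carbon end of C1-O8. On the right-hand side the group stands on the same atom, C6, a benzene ring carbon next to the chlorine-bearing C4.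

Either member's reaction energy is a difference between the separate, relaxed molecules of the two sides: right-hand side less left-hand side; lower means more negative or less positive, and a lower member is named only where the two differ by more than 1.0 kcal/mol; neither the level nor the medium changes: each number is a reaction energy at B3LYP-D3(BJ)/def2-SVP in the gas phase; structures are not part of the comparison: reactants and products are those of B3LYP-D3(BJ)/def2-SVP, and so are the harmonic frequencies; each free energy is that of ideal gases at 1 atm and 298.15 K; two product molecules have more free motion than the one reactant had, and only the free energy counts that gain of entropy. For the reaction energy in electronic energy the calculation returns -49.1 kcal/mol for the tert-butyl member and -52.0 kcal/mol for the 2-pyridyl member: the 2-pyridyl member is lower in reaction energy by 2.9 kcal/mol. The reaction energies in free energy are -62.2 kcal/mol (the tert-butyl member) and -65.1 kcal/mol (the 2-pyridyl member); the two differ by 2.9 kcal/mol, with the 2-pyridyl member the lower. Run the 2-pyridyl member's reaction forwards and the tert-butyl member's backwards, on paper: the energy of that exchange is the 2-pyridyl member's reaction energy less the tert-butyl member's. Between electronic energy and free energy the shifts in reaction energy are -13.1 kcal/mol for the tert-butyl member, -13.1 kcal/mol for the 2-pyridyl member; the difference is -2.9 kcal/mol both times: unchanged to the tenth. For 326 pairs from 245 reactions of the class, one reaction energy shifts by 13.4 kcal/mol and a pair's difference by 0.4 kcal/mol (median sizes); in eight pairs out of ten the difference changes by 0.8 kcal/mol at most; ranking is possible in electronic energy for 247 pairs: in free energy the ranking comes out the same in 213, opposite in none, too close to call in 34; that count includes this pair. Given a further pair from this class, the difference in free energy can be put equal to the one in electronic energy, a rule that is off by 0.8 kcal/mol or less eight times out of ten; the lower member stays the lower in 213 of 247 pairs that can be ranked; single reaction energies are shifted at least twice as much, 13.4 kcal/mol against 0.4 kcal/mol in the median; the accuracy of the harmonic treatment is not what these counts test. The rule holds exactly here: the difference is the same to the tenth at both settings; the 2-pyridyl member stays the lower member, in electronic energy and in free energy.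

How often such an estimate holds was counted on some computed cases of the class; for further cases it may hold less often.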